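`C=C[C:6]#[N+:7][O-:5].COC(=O)[C:3](SC)=[CH2:1]`

Let us put the bond changes on the board. C6-C1 forms and O5-C3 forms; those are the two new bonds. C6-N7 drops to a double bond, and C1-C3 drops to a single bond. The whole reaction, with labels, is `C=C[C:6]#[N+:7][O-:5].COC(=O)[C:3](SC)=[CH2:1]>>C=C[C:6]1=[N:7][O:5][C@@:3](SC)(C(=O)OC)[CH2:1]1`.

Now the two partners. One is `C=C[C:6]#[N+:7][O-:5]`, where C6 carries a vinyl group and is triply bonded to N7, which bears the positive formal charge, with the negative one on O5. The other is `COC(=O)[C:3](SC)=[CH2:1]`, an alkene whose C1 is a plain methylene end, while C3 carries both the methylthio group and the methyl ester group. In the product `C=C[C:6]1=[N:7][O:5][C@@:3](SC)(C(=O)OC)[CH2:1]1` we read a five-membered ring running C6, N7, O5, C3, C1, with C3 now a stereocentre holding four different neighbours.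

We write our questions underneath. Where along the path does the transition state lie? How high is it? Do the carbon-carbon bond and the carbon-oxygen bond change together, or one after the other? And how do the two new bonds stand at the product end?

Two conventions go in the corner of the board: bond orders are Wiberg bond orders in the IAO basis, and energies are given in electronic energy at B3LYP-D3(BJ)/def2-SVP in the gas phase, unless something else is named, and a barrier is counted from the complex of the two partners.

We walk the path from the reactant end. The place to stop is the top of the climb, and what we look at there is the pair of distances between the ends of the two partners, carbon to carbon on one side of the ring and oxygen to carbon on the other. In the calculation, at 25% of the stretch of the path in which the bonds change the electronic energy at B3LYP-D3(BJ)/def2-SVP in the gas phase is 9.7 kcal/mol above the complex of the two partners, with C6-C1 at 2.15 Å (bond order 0.32), O5-C3 at 2.58 Å (0.13). As for the location of the saddle point itself, the transition state comes at 23% of the stretch of the path in which the bonds change.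

How high is the climb, then? The path's own level gives a 9.7 kcal/mol barrier in electronic energy above the complex of the two partners at B3LYP-D3(BJ)/def2-SVP in the gas phase. A single-point energy on the same geometry yields a 13.8 kcal/mol barrier in electronic energy above the complex of the two partners at ωB97M-V/def2-TZVP//B3LYP-D3(BJ)/def2-SVP in the gas phase.

That leaves the question of sequence, and here we follow each new bond separately along the stretch. For the carbon-carbon bond, C6-C1 reaches half of its change at 34% of the stretch of the path in which the bonds change. For the carbon-oxygen bond, O5-C3 reaches half of its change at 68% of that stretch. The computed verdict on the sequence is that along the path O5-C3 lags behind C6-C1.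

Finally we go to the product end and look again at the same two contacts, now as ring bonds: at 99% of the stretch of the path in which the bonds change the electronic energy at B3LYP-D3(BJ)/def2-SVP in the gas phase is 29.2 kcal/mol below the complex of the two partners, with C6-C1 at 1.52 Å (bond order 0.98), O5-C3 at 1.58 Å (0.81).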